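In `C/[CH:3]=[CH:1]/[CH:4]=[CH:7]/Cl.N#C[C:9]#[CH:5]>>C[C@@H:3]1[CH:1]=[CH:4][C@H:7](Cl)[CH:5]=[C:9]1C#N`, a methyl group sits on C3 and a chlorine atom on C7, and each of these two carbons also bears one hydrogen. C3 and C7 are the ends of a diene that runs through C1 and C4, and these two inner carbons bear one hydrogen each and no other group. The chain of this molecule counts five carbons, the methyl carbon among them. Its partner is a terminal alkyne, in which C9 bears a cyano group and C5 bears a hydrogen. Two bonds form between the molecules. C3-C9 forms between the methyl-bearing end of the diene and the cyano-bearing carbon of the alkyne, and C7-C5 forms between the chlorine-bearing end and the hydrogen-bearing carbon of the alkyne. In the same step, C3-C1 drops to a single bond, C4-C7 drops to a single bond, C1-C4 rises to a double bond, and C9-C5 drops to a double bond. The product holds a new ring of six carbon atoms, in which C3 and C7 are now saturated stereocentres and C9 and C5 are alkene carbons.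

A card (the numbers of one class's reactions, counted together) of this reaction's class rests on 36 reactions that we have computed ourselves; each is, as drawn, a Diels-Alder reaction with an alkyne as the dienophile; they all pair cyanoacetylene or dicyanoacetylene with a cyclopentadiene or a furan that bears one group, or with a 1,3-butadiene that bears one or two groups; in all they have 10 to 11 non-hydrogen atoms. Electronic energies throughout, at ωB97M-V/def2-TZVP//B3LYP-D3(BJ)/def2-SVP in the gas phase; barriers are measured from the separated molecules. The card's median barrier is 17.5 kcal/mol, and eight of ten of its barriers lie between 15.7 kcal/mol and 22.2 kcal/mol. The card checks itself: one member is left out and estimated by the median of the rest, and so each in turn; the mean miss is 2.0 kcal/mol, and 64% of the members are met within two kcal/mol. The other members' median gives this reaction 17.4 kcal/mol. This reaction's barrier from the calculation itself is 18.7 kcal/mol. Among the card's barriers this one lies inside the span that holds eight of ten. The estimate is 1.3 kcal/mol too low; this miss is smaller than the card's mean error, 2.0 kcal/mol. The two forming bonds go by length on the card: the shorter of each reaction with the shorter ones, the longer with the longer; at the saddle point, the shorter forming bond (C7-C5 here): between 1.97 Å and 2.21 Å in eight of ten of the card's reactions, 2.07 Å by the card's estimate, 2.04 Å in the calculation; the longer forming bond (C3-C9 here): between 2.37 Å and 2.76 Å in eight of ten of the card's reactions, 2.50 Å by the card's estimate, 2.62 Å in the calculation.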